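`CC(C)(C1OCCO1)[c:6]1[n:9][s:3][c:8](=O)[o:5]1`

Two bonds have to break, C6-O5 and S3-C8, in `CC(C)(C1OCCO1)[c:6]1[n:9][s:3][c:8](=O)[o:5]1>>CC(C)(C1OCCO1)[C:6]#[N+:9][S-:3].O=[C:8]=[O:5]`. The step drawn here, read from left to right, is a loss of carbon dioxide from a 1,3,4-oxathiazol-2-one to a nitrile sulfide. The reactant holds a five-membered heterocycle with a carbonyl oxygen outside the ring. That ring contains C6, N9, S3, C8 and O5. C8 carries the carbonyl oxygen, and C6 carries the carbon with the two methyl groups and the second ring. On the right, C6 and N9 are drawn triply bonded with S3 at the end of the chain, while C8 and O5 belong to carbon dioxide.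

What has to be known before anyone quotes a barrier? How high does the saddle point between these ends stand, and in which kind of energy? Does the figure move with the vibrations, with the standard state, with the level?

A height needs a convention: the level is ωB97M-V/def2-TZVP//B3LYP-D3(BJ)/def2-SVP in the gas phase and the energies are given in electronic energy, unless something else is named; a barrier is counted from the reactant at its lowest located minimum. On this convention the step faces a 38.8 kcal/mol barrier in electronic energy above the reactant at its lowest located minimum at ωB97M-V/def2-TZVP//B3LYP-D3(BJ)/def2-SVP in the gas phase.

What happens once zero-point motion enters? The step then faces a 36.7 kcal/mol barrier in electronic energy with zero-point energy above the reactant at its lowest located minimum at ωB97M-V/def2-TZVP//B3LYP-D3(BJ)/def2-SVP in the gas phase. And with thermal terms? The calculation now places the saddle point at a 37.2 kcal/mol barrier in enthalpy above the reactant at its lowest located minimum at ωB97M-V/def2-TZVP//B3LYP-D3(BJ)/def2-SVP in the gas phase. Free energy is the next thing to ask for, and here the step has a 35.8 kcal/mol barrier in free energy (harmonic, 1 atm) above the reactant at its lowest located minimum at ωB97M-V/def2-TZVP//B3LYP-D3(BJ)/def2-SVP in the gas phase. Does the handling of the low modes matter? Treated that way, the step has a 36.1 kcal/mol barrier in free energy (low modes after Grimme, 1 atm) above the reactant at its lowest located minimum at ωB97M-V/def2-TZVP//B3LYP-D3(BJ)/def2-SVP in the gas phase.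

How large is each shift at the level that supplied the geometries? For the first kind, going from electronic energy to electronic energy with zero-point energy at B3LYP-D3(BJ)/def2-SVP in the gas phase lowers the barrier, counted from the reactant at its lowest located minimum, by 2.1 kcal/mol. For the second, going from electronic energy to enthalpy at B3LYP-D3(BJ)/def2-SVP in the gas phase lowers the barrier, counted from the reactant at its lowest located minimum, by 1.6 kcal/mol. With the harmonic treatment, going from electronic energy to free energy (harmonic, 1 atm) at B3LYP-D3(BJ)/def2-SVP in the gas phase lowers the barrier, counted from the reactant at its lowest located minimum, by 3.0 kcal/mol. With the other treatment, going from electronic energy to free energy (low modes after Grimme, 1 atm) at B3LYP-D3(BJ)/def2-SVP in the gas phase lowers the barrier, counted from the reactant at its lowest located minimum, by 2.7 kcal/mol.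

The standard state of a free energy names the concentration of dissolved species to which that free energy refers. What does this choice do here? The harmonic treatment now brings a 35.8 kcal/mol barrier in free energy (harmonic, 1 M) above the reactant at its lowest located minimum at ωB97M-V/def2-TZVP//B3LYP-D3(BJ)/def2-SVP in the gas phase. The low-mode treatment brings a 36.1 kcal/mol barrier in free energy (low modes after Grimme, 1 M) above the reactant at its lowest located minimum at ωB97M-V/def2-TZVP//B3LYP-D3(BJ)/def2-SVP in the gas phase. Seen as shifts, going from electronic energy to free energy (harmonic, 1 M) at B3LYP-D3(BJ)/def2-SVP in the gas phase lowers the barrier, counted from the reactant at its lowest located minimum, by 3.0 kcal/mol. Likewise, going from electronic energy to free energy (low modes after Grimme, 1 M) at B3LYP-D3(BJ)/def2-SVP in the gas phase lowers the barrier, counted from the reactant at its lowest located minimum, by 2.7 kcal/mol.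

One question remains open: what does the choice of functional do when the structures stay put? Keeping the structures of the saddle point and of the minima on both sides as B3LYP-D3(BJ)/def2-SVP gave them, the barrier in electronic energy above the reactant at its lowest located minimum in the gas phase is 32.3 kcal/mol at B3LYP-D3(BJ)/def2-SVP, 35.7 kcal/mol at M06-2X/6-311+G(d,p), 38.2 kcal/mol at ωB97X-D/def2-SVP, 38.0 kcal/mol at ωB97X-D/def2-TZVP and 38.8 kcal/mol at ωB97M-V/def2-TZVP. Each of these can be held against the geometry's own level. In the first comparison, set against B3LYP-D3(BJ)/def2-SVP, M06-2X/6-311+G(d,p)//B3LYP-D3(BJ)/def2-SVP raises the barrier, counted from the reactant at its lowest located minimum, by 3.4 kcal/mol, both in electronic energy in the gas phase. In the second, set against B3LYP-D3(BJ)/def2-SVP, ωB97X-D/def2-SVP//B3LYP-D3(BJ)/def2-SVP raises the barrier, counted from the reactant at its lowest located minimum, by 5.9 kcal/mol, both in electronic energy in the gas phase. In the third, set against B3LYP-D3(BJ)/def2-SVP, ωB97X-D/def2-TZVP//B3LYP-D3(BJ)/def2-SVP raises the barrier, counted from the reactant at its lowest located minimum, by 5.7 kcal/mol, both in electronic energy in the gas phase.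

Where does the step lead? The step carries an 8.0 kcal/mol reaction energy in electronic energy between the minima at the two ends of the path at B3LYP-D3(BJ)/def2-SVP in the gas phase. It ends on a 15.5 kcal/mol reaction energy in electronic energy between the minima at the two ends of the path at ωB97M-V/def2-TZVP//B3LYP-D3(BJ)/def2-SVP in the gas phase.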